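`[RhH:3]<-1(<-[P](C(C)(C)C)(C(C)(C)C)C(C)(C)C)(<-[C-:2]#[O+])(<-[C-]#[O+])<-[CH2:1]=[CH:5]1[C@H](C#N)OC(C(C)(C)C)=O`

Next to the metal sit the hydride H3 and an alkene, its carbons C1 and C5 held side-on by Rh3. C1 is the methylene end; C5 carries a carbon that bears a nitrile and the oxygen of a pivalate ester, with a tert-butyl group at the far end of that ester. We put the whole step on the board: `[RhH:3]<-1(<-[P](C(C)(C)C)(C(C)(C)C)C(C)(C)C)(<-[C-:2]#[O+])(<-[C-]#[O+])<-[CH2:1]=[CH:5]1[C@H](C#N)OC(C(C)(C)C)=O>>[Rh:3](<-[C-:2]#[O+])(<-[C-]#[O+])([C@@H:5]([C@@H](OC(C(C)(C)C)=O)C#N)[CH3:1])<-[P](C(C)(C)C)(C(C)(C)C)C(C)(C)C`.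

A neural network potential named OrbMol v2 supplied both energies and geometries. We turn to the rest of the metal's company. At the start Rh3 holds tri-tert-butylphosphine and two carbon monoxide ligands. What happens here is a hydride shift from rhodium to the end carbon of a bound alkene. As drawn, C1-H3 forms, and Rh3-H3 and Rh3-C1 break. In the final form C5 is singly bonded to Rh3, C1 ends as a methyl group, and the metal carries that alkyl chain, the phosphine and both carbonyls.

The drawing leaves the motion itself open, and we ask about it aloud. Does the alkene lie ready for H3 at the start, or must it turn first? How far does H3 travel from Rh3 before it settles on C1? Does C1 keep its hold on the metal at the top? Does C5 stay bound there too? How much of the double bond between C5 and C1 survives the climb? What happens to the carbonyls? And what does the whole motion cost in energy?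

We take the shape point by point. At the start the alkene lies across the line from Rh3 to H3, so its turn is part of the climb. At the outset Rh3-H3 is 1.54 Å, at the top 1.61 Å. At the top C1-H3 is 1.55 Å, at the finish 1.09 Å. Rh3-C1 stands at 2.26 Å at the top, and at the top Rh3-C5 is 2.17 Å. At the outset C5-C1 is 1.39 Å, at the top 1.42 Å, at the finish 1.54 Å. The angle Rh3-H3-C1 is 91° at the top.

OrbMol v2 was fitted to ωB97M-V/def2-TZVPD, and a small network trained at that level on similar steps corrected the electronic energies. We follow one carbonyl as well: Rh3-C2 is 1.93 Å at the outset, 1.97 Å at the top and 1.86 Å at the finish.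

Barriers count from the starting minimum, in gas-phase electronic energy. The step climbs over a 13.3 kcal/mol barrier. A single starting conformer stands behind the barrier. Counted from the start, the final form is 3.4 kcal/mol lower, and the final form faces an activation barrier of 16.7 kcal/mol for the way back.

Some limits stay on the board. Electronic energies hold no zero-point energy, while a hydrogen moves in this step. Forms with the ligands rearranged were not computed. The remaining steps of the cycle were not calculated.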